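The methylthio member: `C/[N+:6]([CH2-:5])=[CH:10]/[C:9](C)=O.CS[C:4]#[C:7]C>>CS[C:4]1=[C:7](C)[C@@H:10]([C:9](C)=O)[N:6](C)[CH2:5]1`

The hydroxymethyl member: `C/[N+:6]([CH2-:5])=[CH:10]/[C:9](C)=[O:1].C[C:7]#[C:4]CO>>C[N:6]1[CH2:5][C:4](CO)=[C:7](C)[C@H:10]1[C:9](C)=[O:1]`

Read from left to right, both reactions drawn here are of one class: each is a 1,3-dipolar cycloaddition of an azomethine ylide to an alkyne.

Same in both reactions: the azomethine ylide. Its chain runs from the methylene end C5 through N6, which carries a methyl group, to the methine carbon C10, which bears an acetyl group through C9. The alkyne is also the same at one end: C7 carries a methyl group and is triply bonded to C4.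

Two bonds form in each reaction, C10-C7 and C5-C4. As drawn, no bond breaks completely. The triple bond C7-C4 ends as a double bond, the ylide's carbon-nitrogen double bond ends as a single bond, and the formal charges on C5 and N6 are gone.

The one change sits on C4. The methylthio member has a sulfur bonded directly to C4, with a methyl group on that sulfur. The hydroxymethyl member has a methylene carbon on C4, and that carbon carries a hydroxyl group. In both, the group stands on a reacting atom, one that gains a bond.

Each product holds a five-membered ring of four carbons and one nitrogen, with one double bond in the ring. The acetyl-bearing carbon C10 is a stereocentre there.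

The kind of energy and the medium stay the same throughout: electronic energy, in the gas phase; no lower barrier is named where the two lie within 1.0 kcal/mol; the energies at both levels rest on the geometries optimised at B3LYP-D3(BJ)/def2-SVP; for either member a barrier is the height above the separated molecules.

For the methylthio member the barrier at M06-2X/def2-TZVP is 6.3 kcal/mol, for the hydroxymethyl member it is 7.3 kcal/mol, a gap of 1.0 kcal/mol: too close to call.

At ωB97M-V/def2-TZVP the calculation gives 5.5 kcal/mol for the methylthio member and 6.7 kcal/mol for the hydroxymethyl member; the gap is 1.2 kcal/mol, and the lower barrier is the methylthio member's.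

Set against M06-2X/def2-TZVP, ωB97M-V/def2-TZVP moves the methylthio member's barrier by -0.8 kcal/mol and the hydroxymethyl member's by -0.6 kcal/mol; with its sign, as the hydroxymethyl member's barrier less the methylthio member's, the gap reads +1.0 kcal/mol and then +1.2 kcal/mol: a move of 0.2 kcal/mol.

For the 178 pairs counted in this class, which 177 reactions make up, a gap moves by 0.2 kcal/mol in the median where a barrier moves by 0.8 kcal/mol (sizes alone), and by 0.3 kcal/mol or less in eight pairs of ten; taken over the 111 pairs whose gap is called at M06-2X/def2-TZVP: the same order at ωB97M-V/def2-TZVP in 104, the other order in none, too close to call in 7; the class's count takes in this pair too.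

For a further pair of this class, the estimate of the gap at ωB97M-V/def2-TZVP is the gap at M06-2X/def2-TZVP, to within 0.3 kcal/mol in eight cases of ten; the barriers themselves move at least twice as far: 0.8 kcal/mol in the median against 0.2 kcal/mol; none of these numbers says how accurate either level is.

For this pair the gap's move is 0.2 kcal/mol: within the 0.3 kcal/mol that covers eight cases of ten; at M06-2X/def2-TZVP the two are too close to call; at ωB97M-V/def2-TZVP the methylthio member has the lower barrier.

How often such an estimate holds was counted on some computed cases of the class; for further cases it may hold less often.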